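Seeing `COC(=O)c1ccc([C:7]2=[CH:4][C:9](=O)[C@H:1]2OC)cc1>>COC(=O)c1ccc(/[C:7]([CH:4]=[C:9]=O)=[CH:1]\OC)cc1`, the forecaster thought of the ring carbonyl at C9 becoming a ketene carbon as the ring came open.

The drawing is easy to read. On the left stands a ring of four carbons, joined in the order C7, C4, C9, C1 and back to C7. C9 carries the carbonyl oxygen, C1 carries a hydrogen and a methoxy group, and C4 carries a hydrogen. C7 bears a benzene ring, and that benzene ring has a methyl ester at the position opposite. C7 and C4 share the double bond of the four-membered ring. On the right that ring is gone. C9-C1 breaks, and it is the one bond drawn as lost. C7-C1 rises to a double bond, C4-C7 drops to a single bond, and C9-C4 gains double-bond character. C9 now stands between C4 and its oxygen as the middle carbon of a ketene. The methoxy group stays on C1 and the aryl ester stays on C7.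

As drawn, from left to right, this step is an electrocyclic ring opening of a cyclobutenone to a vinylketene.

The forecaster reasoned that the methoxy group on C1 would help the bond to break, because its lone pair could support that end as C1 swung outward. The forecaster argued that the aryl ester on C7 would add a little further help through extended conjugation. Losing the four-membered ring should supply some extra driving force. The forecaster judged that the barrier would lie noticeably under that of a cyclobutenone without these groups. The forecaster concluded that these effects together would allow one firm estimate of the electronic barrier.

For the geometry, the forecaster pictured C9-C1 starting close to a normal single bond and clearly stretched at the transition state. It reasoned that the transition state would stand roughly midway along the path, which should make the position central.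

Now the calculation. The optimised saddle point has a single imaginary frequency of 577i cm-1. The path has a single stage. For the energies that come next, barriers are counted from the minimum at the reactant end of the path; unless something else is named they are given in electronic energy, in the gas phase, at ωB97M-V/def2-TZVP//B3LYP-D3(BJ)/def2-SVP.

Getting the ring to open costs a barrier in electronic energy above the minimum at the reactant end of the path at ωB97M-V/def2-TZVP//B3LYP-D3(BJ)/def2-SVP in the gas phase that comes to 25.5 kcal/mol. The blind forecast of 25.0 kcal/mol for the barrier in electronic energy above the minimum at the reactant end of the path at ωB97M-V/def2-TZVP//B3LYP-D3(BJ)/def2-SVP in the gas phase was 0.5 kcal/mol too low, which counts as a hit. Next comes a reaction energy of 1.0 kcal/mol in electronic energy between the minima at the two ends of the path at ωB97M-V/def2-TZVP//B3LYP-D3(BJ)/def2-SVP in the gas phase.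

Turning to the geometry, the optimised structures have C9-C1 measuring 1.57 Å at the reactant end of the path and C9-C1 measuring 2.08 Å at the transition state. The forecast of 2.15 Å for C9-C1 was 0.07 Å too long, which counts as a hit.

To see how far the bonds have come, note that the charges are IAO charges and the bond orders are of Wiberg's kind, in the IAO basis, at B3LYP-D3(BJ)/def2-SVP. The two carbons of the breaking bond carry 0.35 e on C9 at the reactant end of the path and 0.04 e on C1. Those same two carbons then carry 0.36 e on C9 at the transition state and -0.01 e on C1. For the bond that breaks, the calculation shows C9-C1 with a bond order of 0.41, and C9-C1 has covered 56% of the way to its product bond order. Beside it stand C9-C4 with a bond order of 1.36, C7-C1 with a bond order of 1.25 and C4-C7 with a bond order of 1.34. The blind forecast that the transition state would be central holds: this is a central transition state.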